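Start with what sits around the reacting atoms. In `CC(=O)[N-:1][N+:5](C)=[CH2:4]` the methylene carbon C4 is doubly bonded to N5, which carries a methyl group and a formal positive charge. Next to N5 stands N1, formally negative and bearing an acetyl group. In `CC[C:2]#[CH:7]` the triple bond runs from C2, which holds an ethyl group, to C7, which holds only a hydrogen. C4-C7 forms and N1-C2 forms, and this gives `CC[C:2]1=[CH:7][CH2:4][N:5](C)[N:1]1C(C)=O`. The product ring has five members. C4-N5 drops to a single bond, and the triple bond between C7 and C2 is drawn as a double bond in the product.

The forecaster reasoned that the acetyl group on N1 spreads out the negative charge and steadies the dipole, so that the barrier should go up. It thought the alkyne, with only an ethyl group, would offer no strong electronic match. For the reaction energy the forecaster expected a large release from trading a triple bond and a double bond for two new single bonds, and it thought that the steadied dipole would give some of this back.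

Now to the numbers, with the convention said once: energies are given in electronic energy at ωB97M-V/def2-TZVP//B3LYP-D3(BJ)/def2-SVP in the gas phase, unless something else is named, and a barrier is counted from the separated molecules. For the climb to the saddle point the calculation finds a 13.3 kcal/mol barrier in electronic energy above the separated molecules at ωB97M-V/def2-TZVP//B3LYP-D3(BJ)/def2-SVP in the gas phase. On the height of that climb, the blind forecast of 18.0 kcal/mol for the barrier in electronic energy above the separated molecules at ωB97M-V/def2-TZVP//B3LYP-D3(BJ)/def2-SVP in the gas phase lies 4.7 kcal/mol over the calculated value. The ring closure as a whole comes with a -63.2 kcal/mol reaction energy in electronic energy between the separate, relaxed molecules of the two sides at ωB97M-V/def2-TZVP//B3LYP-D3(BJ)/def2-SVP in the gas phase. The blind forecast of -45.0 kcal/mol for the reaction energy in electronic energy between the separate, relaxed molecules of the two sides at ωB97M-V/def2-TZVP//B3LYP-D3(BJ)/def2-SVP in the gas phase lies 18.2 kcal/mol over the calculated value.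

The same saddle point can be quoted in other kinds of energy. As a next step, going from electronic energy to electronic energy with zero-point energy at B3LYP-D3(BJ)/def2-SVP in the gas phase moves the barrier, counted from the separated molecules, by 1.0 kcal/mol, which counts as about the same. The enthalpy of activation is the difference in heat content between the transition state and its starting point, thermal energy included. Here going from electronic energy to enthalpy at B3LYP-D3(BJ)/def2-SVP in the gas phase moves the barrier, counted from the separated molecules, by 0.5 kcal/mol, which counts as about the same. The free energy is another matter: going from electronic energy to free energy (harmonic, 1 atm) at B3LYP-D3(BJ)/def2-SVP in the gas phase raises the barrier, counted from the separated molecules, by 13.7 kcal/mol. With the low modes treated after Grimme and the other standard state, one reads a 25.3 kcal/mol barrier in free energy (low modes after Grimme, 1 M) above the separated molecules at ωB97M-V/def2-TZVP//B3LYP-D3(BJ)/def2-SVP in the gas phase.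

What remains is the starting point of the count. The two partners can meet in a complex, and from there the computed value is a 14.2 kcal/mol barrier in electronic energy above the complex of the two partners at ωB97M-V/def2-TZVP//B3LYP-D3(BJ)/def2-SVP in the gas phase.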